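`CC[O:5][C@@:8]1(COC(C)(C)C)[N:2]=[N:9]1>>CC[O:5][C:8]COC(C)(C)C.[N:2]#[N:9]`

`CC[O:5][C@:8]1(CC2CCCC2)[N:2]=[N:9]1>>CC[O:5][C:8]CC1CCCC1.[N:2]#[N:9]`

The two reactions drawn here belong to one class: read from left to right, each is a loss of dinitrogen from a diazirine to a carbene.

The tert-butoxy member and the cyclopentyl member differ at one spot on the side chain: its methylene carbon bears a tert-butoxy group, joined through the ether oxygen, in the tert-butoxy member, and a cyclopentyl ring, joined through a ring carbon, in the cyclopentyl member. The rest of the two drawings is the same. Each starting molecule is a diazirine, a three-membered ring of one carbon and two nitrogens with a double bond between the nitrogens. In both members the ring carbon is C8 and the nitrogens are N2 and N9. C8 carries two substituents: an ethoxy group, bonded through its oxygen O5, and the methylene carbon of the side chain. That methylene carbon is the atom next to C8, so the changed group stands one atom away from C8 and is bonded to neither nitrogen. The reaction breaks C8-N2 and C8-N9. N2 and N9 end up as one molecule of dinitrogen, their double bond in the ring now drawn as a triple bond. The other product has C8 with two bonds, one to O5 and one to the methylene carbon: a carbene that still carries its tert-butoxy or cyclopentyl group.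

Every barrier below is an electronic energy in the gas phase; no structure is optimised anew for either level: the geometries are those of B3LYP-D3(BJ)/def2-SVP; which barrier is the lower is said only for gaps over 1.0 kcal/mol; the two barriers have one kind of zero: the reactant at its lowest located minimum.

At B3LYP-D3(BJ)/def2-SVP one finds a barrier of 25.6 kcal/mol for the tert-butoxy member and of 27.1 kcal/mol for the cyclopentyl member; the gap is 1.5 kcal/mol, and the lower barrier is the tert-butoxy member's.

For the tert-butoxy member the barrier at ωB97M-V/def2-TZVP is 27.2 kcal/mol, for the cyclopentyl member it is 29.0 kcal/mol; between the two lies a gap of 1.8 kcal/mol, the tert-butoxy member being the lower.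

The tert-butoxy member's barrier moves by +1.6 kcal/mol from B3LYP-D3(BJ)/def2-SVP to ωB97M-V/def2-TZVP, the cyclopentyl member's by +1.9 kcal/mol; the gap between the two, counted as the cyclopentyl member's barrier less the tert-butoxy member's, changes from +1.5 kcal/mol to +1.8 kcal/mol, by 0.3 kcal/mol.

Across 102 counted pairs of 78 reactions in this class, a gap moves by 0.6 kcal/mol in the median where a barrier moves by 0.6 kcal/mol (sizes alone), and by 1.2 kcal/mol or less in eight pairs of ten; 60 of the pairs have a gap that is called at B3LYP-D3(BJ)/def2-SVP: at ωB97M-V/def2-TZVP the order is kept in 58 of these, turned round in none and too close to call in 2; the count holds this pair too.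

As for a further pair of this class, the gap at ωB97M-V/def2-TZVP is estimated as the gap at B3LYP-D3(BJ)/def2-SVP, plus or minus 1.2 kcal/mol in eight cases of ten; a barrier by itself moves by 0.6 kcal/mol in the median, no further than a gap (0.6 kcal/mol); these numbers are on the change of level alone, not on how true either level is.

For this pair the gap's move is 0.3 kcal/mol: within the 1.2 kcal/mol of eight in ten; the pair's order holds: the tert-butoxy member has the lower barrier at B3LYP-D3(BJ)/def2-SVP and at ωB97M-V/def2-TZVP.

How often such an estimate holds was counted on some computed cases of the class; for further cases it may hold less often.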